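`[CH:7]#[N+:6][CH2-:5].COC[C:8]#[CH:4]>>COC[C:8]1=[CH:4][CH:7]=[N:6][CH2:5]1`

`[CH:7]#[N+:6][CH2-:5].c1ccc([C:8]#[CH:4])nc1>>c1ccc([C:8]2=[CH:4][CH:7]=[N:6][CH2:5]2)nc1`

As drawn, from left to right, either reaction is a 1,3-dipolar cycloaddition of a nitrile ylide to an alkyne.

The methoxymethyl member and the 2-pyridyl member share the same ylide, `[CH:7]#[N+:6][CH2-:5]`: a three-atom chain with a carbon C7 bearing one hydrogen at one end, a nitrogen N6 with a formal plus charge in the middle, and a methylene carbon C5 with a formal minus charge at the other end. Both alkynes are terminal as well, with a hydrogen on C4 and the substituent on C8. In both reactions two bonds form, C7-C4 and C5-C8, and the drawing shows no bond breaking outright. C4-C8 is a triple bond in the alkyne and a double bond in the product, and N6-C7 likewise goes from a triple bond in the ylide to a double bond in the product.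

The one group that changes sits directly on C8, an atom that takes on a new bond. In the methoxymethyl member, `[CH:4]#[C:8]COC`, C8 carries a methylene linked through oxygen to a methyl group. In the 2-pyridyl member, `[CH:4]#[C:8]c1ccccn1`, C8 is joined straight to a pyridine ring, at the ring carbon next to the ring nitrogen.

The products, `COC[C:8]1=[CH:4][CH:7]=[N:6][CH2:5]1` and `[CH:7]1=[N:6][CH2:5][C:8](c2ccccn2)=[CH:4]1`, each contain a five-membered ring of C8, C4, C7, N6 and C5, with the substituent still on C8 and C5 still a methylene.

All barriers here are electronic energies from one level, B3LYP-D3(BJ)/def2-SVP; two barriers that lie 1.0 kcal/mol or less apart count as too close to call; both members' barriers are counted from the separated molecules; one set of geometries, from the gas phase, serves both media.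

The methoxymethyl member comes to a barrier of 5.4 kcal/mol in the gas phase, the 2-pyridyl member to one of 3.2 kcal/mol; the gap is 2.2 kcal/mol, and the lower barrier is the 2-pyridyl member's.

In a conductor-like polarizable continuum model of acetonitrile the calculation gives 7.1 kcal/mol for the methoxymethyl member and 6.4 kcal/mol for the 2-pyridyl member; the gap, 0.7 kcal/mol, is too close to call.

The barriers move by +1.7 kcal/mol for the methoxymethyl member and by +3.2 kcal/mol for the 2-pyridyl member between the gas phase and the conductor-like model of acetonitrile; taken as the 2-pyridyl member's barrier less the methoxymethyl member's, the gap is -2.2 kcal/mol in the gas phase and -0.7 kcal/mol in the conductor-like model of acetonitrile, a move of 1.5 kcal/mol.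

Among 242 counted pairs that 245 reactions of the class form, a single barrier moves by a median of 1.8 kcal/mol, the gap of a pair by a median of 0.4 kcal/mol, signs left aside; eight of ten gaps stay within 0.8 kcal/mol; taken over the 167 pairs whose gap is called in the gas phase: the same order in the conductor-like model of acetonitrile in 154, the other order in none, too close to call in 13; this pair is among those counted.

As for a further pair of this class, take the gap in the gas phase as the estimate of the gap in the conductor-like model of acetonitrile, usually to within 0.8 kcal/mol; a barrier by itself moves by 1.8 kcal/mol in the median, at least twice as far as a gap (0.4 kcal/mol); the 0.8 kcal/mol comes from the spread of the gaps' moves and says nothing of the error of the continuum model.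

Here the gap moves by 1.5 kcal/mol, which is beyond the allowance of 0.8 kcal/mol; the 2-pyridyl member has the lower barrier in the gas phase; in the conductor-like model of acetonitrile the two are too close to call.

How often such an estimate holds was counted on some computed cases of the class; for further cases it may hold less often.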